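`CO[C@H:5]1[C:7](=O)[CH:4]=[C:6]1c1cccc(F)c1`

Which bonds have to be made and broken among C4, C5, C6 and C7 in `CO[C@H:5]1[C:7](=O)[CH:4]=[C:6]1c1cccc(F)c1>>CO/[CH:5]=[C:6](\c1cccc(F)c1)[CH:4]=[C:7]=O`? As drawn, from left to right, this step is an electrocyclic ring opening of a cyclobutenone to a vinylketene. One bond breaks, C7-C5, and no pair of atoms that is unconnected in the reactant becomes bonded. The other three changes are changes of bond order along the chain of carbons that stays: C7-C4 rises to a double bond, C6-C5 rises to a double bond, and C4-C6 drops to a single bond.

The ring that opens has four members, all of them carbon. Its atoms run C5, C7, C4, C6 and back to C5. C7 is the ketone carbon and bears its oxygen through a double bond. C4 bears one hydrogen and is joined to C6 by the double bond of the ring. C6 bears the aryl substituent, a phenyl ring with a fluorine meta to the point of attachment. C5 is the one stereocentre of the drawn molecule: a saturated ring carbon with one hydrogen and a methoxy group, standing between C6 and C7.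

The product is open-chain, and its new feature is a ketene unit joined to an enol ether. C7 bears two double bonds, one to its oxygen and one to C4. C5 is no longer a stereocentre, and the new double bond from C5 to C6 is drawn with the methoxy group and the aryl substituent on the same side.

Counted from the reactant at its lowest located minimum: electronic energies, gas phase, geometries from B3LYP-D3(BJ)/def2-SVP throughout. The barrier of this step: 24.6 kcal/mol at M06-2X/def2-TZVP; 25.5 kcal/mol at ωB97M-V/def2-TZVP; the move, +0.9 kcal/mol. Its class, 578 steps computed alike, has a median of +0.8 kcal/mol for that change, with eight of ten from +0.4 kcal/mol to +1.2 kcal/mol: this step lies inside that span. Add the class's median to a barrier at M06-2X/def2-TZVP: in eight of ten or more of these steps the sum lay within 0.4 kcal/mol of the barrier at ωB97M-V/def2-TZVP; on a next step of the class allow for as much. This step's own sum, 25.4 kcal/mol, misses its barrier at ωB97M-V/def2-TZVP by 0.1 kcal/mol: within the allowance.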